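`c1ccc([N+:1](=[CH2:2])[O-:5])cc1.CO[C:8]#[CH:9]>>CO[C:8]1=[CH:9][O:5][N:1](c2ccccc2)[CH2:2]1`

`CC[N+:1](=[CH2:2])[O-:5].CO[C:8]#[CH:9]>>CC[N:1]1[CH2:2][C:8](OC)=[CH:9][O:5]1`

The two reactions drawn here belong to one class: read from left to right, each is a 1,3-dipolar cycloaddition of a nitrone to an alkyne.

One change between the two structures: the group on N1 is phenyl in the phenyl member and ethyl in the ethyl member. Everything else as drawn is shared. Each nitrone has N1 joined to the methylene carbon C2 by a double bond and to O5 by a single bond, with a formal plus charge on N1 and a formal minus charge on O5. The alkyne partner is the same in both members: a triple bond C8-C9, a methoxy group on C8, a hydrogen on C9. Two bonds form, C2-C8 and O5-C9. No bond breaks as drawn; C2-N1 drops to a single bond and C8-C9 drops to a double bond. The varied group sits directly on N1. N1 forms no new bond itself, but it is next to both C2 and O5, the nitrone atoms that each take on a new bond. Phenyl attaches through a ring carbon, ethyl through its methylene carbon. Each product is a neutral ring of five atoms, running N1, C2, C8, C9, O5, with the methoxy group on C8 and the varied group on N1.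

Gaps of 1.0 kcal/mol or less are left uncalled; every barrier below is an electronic energy in the gas phase; each structure is the one optimised at B3LYP-D3(BJ)/def2-SVP, whatever the level of its energy; the zero of both barriers is the separated molecules.

The phenyl member's barrier stands at 11.8 kcal/mol and the ethyl member's at 15.2 kcal/mol at M06-2X/def2-TZVP: the two lie 3.4 kcal/mol apart, and the phenyl member has the lower barrier.

The phenyl member comes to a barrier of 10.8 kcal/mol at ωB97M-V/def2-TZVP, the ethyl member to one of 14.1 kcal/mol; the gap is 3.3 kcal/mol, and the lower barrier is the phenyl member's.

From M06-2X/def2-TZVP to ωB97M-V/def2-TZVP the phenyl member's barrier moves by -1.0 kcal/mol and the ethyl member's by -1.1 kcal/mol; taken as the ethyl member's barrier less the phenyl member's, the gap is +3.4 kcal/mol at M06-2X/def2-TZVP and +3.3 kcal/mol at ωB97M-V/def2-TZVP, a move of 0.1 kcal/mol.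

Among 292 counted pairs that 296 reactions of the class form, barriers move by 1.2 kcal/mol in the median, gaps by 0.2 kcal/mol, each taken without its sign; in eight of ten pairs the gap moves by 0.3 kcal/mol at most; among the 196 pairs with a called gap at M06-2X/def2-TZVP the order is the same at ωB97M-V/def2-TZVP for 182, the other way round for none and too close to call for 14; the count holds this pair too.

When a further pair of the class is taken up, the gap at ωB97M-V/def2-TZVP is estimated as the gap at M06-2X/def2-TZVP, plus or minus 0.3 kcal/mol in eight cases of ten; a barrier by itself moves by 1.2 kcal/mol in the median, at least twice as far as a gap (0.2 kcal/mol); these numbers are on the change of level alone, not on how true either level is.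

Worked on this pair: a move of 0.1 kcal/mol, within the 0.3 kcal/mol that eight of ten keep; the order of the two holds, with the phenyl member the lower at M06-2X/def2-TZVP as at ωB97M-V/def2-TZVP.

How often such an estimate holds was counted on some computed cases of the class; for further cases it may hold less often.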